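Notes to self: groups at the reacting atoms come to mind straight away. The triazine `OC[c:4]1nc[cH:3][n:6][n:7]1` carries a hydroxymethyl group on C4, and C4 sits between N7 and the unlabelled ring nitrogen. C3 is the ring atom opposite C4; it bears a hydrogen and is bonded to N6 and to the unlabelled ring carbon. N6 and N7 are bonded to each other and bear no substituent. The alkyne `CCOC(=O)C[C:9]#[CH:5]` is terminal: C5 bears a hydrogen, and C9 bears a methylene group that links it to the carbonyl carbon of an ethyl ester. The whole step as drawn: `OC[c:4]1nc[cH:3][n:6][n:7]1.CCOC(=O)C[C:9]#[CH:5]>>CCOC(=O)C[c:9]1[c:4](CO)nc[cH:3][cH:5]1.[N:6]#[N:7]`. As drawn, from left to right, this step is a Diels-Alder reaction of a triazine or pyridazine with an alkyne in which dinitrogen leaves in the same kinetic step. From the saddle point the path followed at this level leads down to the aromatic ring and dinitrogen and passes the bicyclic adduct's geometry without stopping at a minimum. Two carbon-carbon bonds are new in the drawing: C4-C9 forms, joining the carbon with the hydroxymethyl group to the alkyne carbon with the methylene group, and C3-C5 forms, joining the two carbons that bear hydrogens. Two bonds of the triazine ring are lost: C4-N7 breaks and N6-C3 breaks. N6 and N7 leave as `N#N`. New in `CCOC(=O)C[c:9]1[cH:5][cH:3]cn[c:4]1CO` is a six-membered pyridine ring, in which C9 and C5 are adjacent ring atoms and the unlabelled nitrogen stands next to C4; C4 now bears the hydroxymethyl group and C9 the methylene group of the ester side chain, while C3 and C5 each bear a hydrogen. Both barriers are electronic energies in the gas phase, counted from the separated molecules, on geometries from B3LYP-D3(BJ)/def2-SVP. +6.1 kcal/mol: by so much this step's barrier moves from B3LYP-D3(BJ)/def2-SVP, 15.5 kcal/mol, to ωB97M-V/def2-TZVP, 21.6 kcal/mol. Computed alike, 296 steps of its class show a median move of +4.1 kcal/mol; eight of ten moves range from +3.0 kcal/mol to +6.4 kcal/mol: this step lies inside that span. For a next step of this class computed alike, add the class's median to its barrier at B3LYP-D3(BJ)/def2-SVP and allow 2.3 kcal/mol either way for the barrier at ωB97M-V/def2-TZVP: of the steps counted, eight of ten or more bear that out. This step's own barriers, 15.5 kcal/mol at B3LYP-D3(BJ)/def2-SVP and 21.6 kcal/mol at ωB97M-V/def2-TZVP, differ by 6.1 kcal/mol; the sum with the median, 19.6 kcal/mol, is 2.0 kcal/mol off, within the allowance. The 296 steps counted include this step.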